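For the step `CC(C)C[C:9]1=[CH:3][CH2:8][S:7](=O)(=O)[C@H:6]1C>>CC(C)C/[C:9]([CH:3]=[CH2:8])=[CH:6]/C.O=[S:7]=O`, which bonds change, and what is attached to the reacting atoms? S7 carries two oxo oxygens and is bonded to both C8 and C6. C6 carries a methyl group and one hydrogen and is drawn as a stereocentre. C8 carries two hydrogens, C3 carries one hydrogen, and C9 carries an isobutyl group; C9 and C3 are joined by the double bond of the ring. The reactant is one molecule, a five-membered ring of four carbons and one sulfur. The step drawn here, read from left to right, is a cheletropic loss of sulfur dioxide from a 3-sulfolene to a diene. The product side holds two separate molecules. One is sulfur dioxide, made up of S7 and its two oxygens. The other is an open-chain diene whose four-carbon unit runs C8, C3, C9, C6. Two bonds break: C8-S7 and C6-S7. C8-C3 rises to a double bond, C9-C6 rises to a double bond, and C3-C9 drops to a single bond. In the diene, C8 is a methylene end. C6 is a doubly bonded carbon, and across C9-C6 its methyl group is drawn trans to the isobutyl group on C9. Both levels are run on one set of geometries, from B3LYP-D3(BJ)/def2-SVP; a reaction energy is the difference between the separate, relaxed molecules of the two sides; the energies are electronic, in the gas phase. This step's reaction energy is 19.0 kcal/mol at M06-2X/def2-TZVP and 19.6 kcal/mol at ωB97M-V/def2-TZVP, a shift of +0.6 kcal/mol. Among the 493 steps counted for this class, the median shift is +0.8 kcal/mol, with eight of ten between +0.4 kcal/mol and +1.5 kcal/mol; this step, one of those counted, lies inside that span. On a further step of the class, the class's rule gives that step's reaction energy at ωB97M-V/def2-TZVP as the one at M06-2X/def2-TZVP plus 0.8 kcal/mol, give or take 0.7 kcal/mol, that span's farthest reach from its median; the margin tells how well the one level can stand in for the other in this class, not how accurate either is. Applied to this step, the rule turns 19.0 kcal/mol into 19.8 kcal/mol (plus 0.8 kcal/mol); the calculation at ωB97M-V/def2-TZVP has 19.6 kcal/mol, 0.2 kcal/mol away, inside the margin.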